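Which bonds have to be made and broken in `C[N-:7][N+:4]#[C:9]C(F)(F)F.CO[C:3]#[C:6]C>>CO[c:3]1[c:9](C(F)(F)F)[n:4][n:7](C)[c:6]1C`? Drawn as broken, none; drawn as new, C9-C3 and N7-C6.

The step drawn here, read from left to right, is a 1,3-dipolar cycloaddition of a nitrile imine to an alkyne.

What do the two molecules bring to the reacting atoms? The first, `C[N-:7][N+:4]#[C:9]C(F)(F)F`, has a methyl group and the negative charge on N7. N4 carries the positive charge and stands between N7 and C9, with a triple bond to C9, and C9 bears the trifluoromethyl group. The second, `CO[C:3]#[C:6]C`, is an alkyne with a triple bond between C3 and C6: C3 bears a methoxy group and C6 a methyl group.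

What is new in the product, `CO[c:3]1[c:9](C(F)(F)F)[n:4][n:7](C)[c:6]1C`? It holds a five-membered ring of C3, C9, N4, N7 and C6, and it carries no formal charges. The triple bonds C9-N4 and C3-C6 are now ring bonds. The C9-C3 bond joins the carbon bearing the trifluoromethyl group to the carbon bearing the methoxy group, and the N7-C6 bond joins the methyl-bearing nitrogen to the methyl-bearing carbon.

Barriers from the complex of the two partners, in electronic energy, in the gas phase, on geometries optimised at B3LYP-D3(BJ)/def2-SVP.

+2.0 kcal/mol: by so much this step's barrier moves from B3LYP-D3(BJ)/def2-SVP, 12.3 kcal/mol, to ωB97M-V/def2-TZVP, 14.3 kcal/mol. In its class 121 steps are computed alike, median move +1.7 kcal/mol; eight of ten are found in the span from +0.7 kcal/mol to +2.5 kcal/mol: this step lies inside that span. Take the barrier at B3LYP-D3(BJ)/def2-SVP of a next step computed alike and add the median of its class; the barrier at ωB97M-V/def2-TZVP should lie within 1.0 kcal/mol of that: among the steps counted the allowance covered eight of ten or more. Taken as it is, this step's barrier at B3LYP-D3(BJ)/def2-SVP misses the one at ωB97M-V/def2-TZVP by 2.0 kcal/mol; once the median is added the distance is 0.3 kcal/mol (the sum: 14.0 kcal/mol): within the allowance. This step belongs to the 121 steps counted.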